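`[BH3-:6][NH3+:1].CC(C)C[C:9](C(F)(F)F)=[O:3]>>[BH2:6][NH2:1].CC(C)C[C@@H:9](C(F)(F)F)[OH:3]`

`[BH3-:6][NH3+:1].COc1cccc([C:9](C(F)(F)F)=[O:3])c1>>[BH2:6][NH2:1].COc1cccc([C@@H:9](C(F)(F)F)[OH:3])c1`

One class holds both reactions shown: taken from left to right as drawn, either one is a transfer of two hydrogens from an amine borane to a carbonyl group.

Both reactions start from the same amine borane, with B6 joined to N1, H6 on B6 and H1 on N1, drawn with a formal charge on each of those two heavy atoms. Beside it on the left-hand side stands a ketone whose carbonyl carbon C9 bears a trifluoromethyl group and is double-bonded to O3. On the right-hand side of each reaction there are again two separate molecules: the boron-nitrogen partner without those two hydrogens and with no formal charges, and a secondary alcohol. Between the two sides, H1-O3 forms and H6-C9 forms; H1-N1 breaks and B6-H6 breaks. C9-O3 drops to a single bond. On the right-hand side, C9 is drawn with a defined configuration.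

The one group that is changed is the remaining group on C9, and it sits directly on that atom on both sides of the reaction. In the isobutyl member it is an isobutyl group, joined to C9 through its methylene carbon. In the 3-methoxyphenyl member it is a benzene ring, joined to C9 through a ring carbon, with the methoxy group in the meta position of that ring, away from the atoms whose bonds change.

Two reaction energies within 1.0 kcal/mol of each other are too close to call; otherwise the more negative one is named as the lower; the structures of reactants and products were optimised once, in the gas phase, and both media use them; a reaction energy is, for both members, the difference between the separate, relaxed molecules of the two sides, left-hand side subtracted from right-hand side; the reaction energies compared are electronic ones, from the single level B3LYP-D3(BJ)/def2-SVP.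

The reaction energies in the gas phase are -26.1 kcal/mol (the isobutyl member) and -23.2 kcal/mol (the 3-methoxyphenyl member): a difference of 2.9 kcal/mol, and the isobutyl member lies lower.

For the reaction energy in a conductor-like polarizable continuum model of toluene the calculation returns -20.8 kcal/mol for the isobutyl member and -18.1 kcal/mol for the 3-methoxyphenyl member, so that the isobutyl member lies 2.7 kcal/mol lower.

The difference, the 3-methoxyphenyl member's reaction energy less the isobutyl member's, is what a formal exchange would cost or give: the 3-methoxyphenyl member's reaction forwards together with the isobutyl member's backwards.

As the medium changes, the isobutyl member's reaction energy shifts by +5.3 kcal/mol, the 3-methoxyphenyl member's by +5.1 kcal/mol; the difference between the two changes by 0.2 kcal/mol, from +2.9 kcal/mol to +2.7 kcal/mol.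

For 271 pairs from 249 reactions of the class, the median shift of a reaction energy is 5.8 kcal/mol in size, the median change of a difference 0.4 kcal/mol; eight in ten differences change by 0.7 kcal/mol or less; a lower member is named in the gas phase in 198 pairs; in the conductor-like model of toluene that member stays lower in 190, gives way in none, and the call is too close in 8; that count includes this pair.

Looking ahead to the next pair of this class, no correction is applied: the difference in the gas phase is taken over in the conductor-like model of toluene, and eight times out of ten that misses by 0.7 kcal/mol or less; in 190 of the 198 ranked pairs the lower member stays the same; single reaction energies are shifted at least twice as much, 5.8 kcal/mol against 0.4 kcal/mol in the median; the counts compare one setting with the other and give no verdict on the continuum model.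

In this pair the difference changes by 0.2 kcal/mol, within the rule's 0.7 kcal/mol; the isobutyl member stays the lower member, in the gas phase and in the conductor-like model of toluene.

How often such an estimate holds was counted on some computed cases of the class; for further cases it may hold less often.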